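How does one hydrogen get from the allenyl amine to the alkyne while a new carbon-carbon bond joins the two molecules?

I read the structures. The alkyne is `C[C:7]#[CH:6]`. C7 carries the methyl group. C6 is the terminal carbon with its own hydrogen. The other reactant is `C=[C:3]=[CH:2][CH2:8]N`. C3 is the central carbon of the allene. C2 sits next to it. C8 comes next, and it carries the amino group and H8.

Now the product, `C=[C:3]([C:7](C)=[CH2:6])/[CH:2]=[CH:8]/N`. I list what differs. C3-C7 forms; that joins the two molecules. C6-H8 forms. The product has two hydrogens on C6. C8-H8 breaks. C2-C8 rises to a double bond. C3-C2 drops to a single bond. C7-C6 goes from triple to double as drawn. The outer double bond of the allene stays as it is.

I count the reacting atoms: C3, C2, C8, H8, C6, C7. They form a ring of six atoms at the transition state. The amino group on C8 stands beside the hydrogen that is given up. The methyl group on C7 stands at the carbon that bonds to C3.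

My questions are these. How long are the three forming and breaking bonds at the saddle point? How far has each come? Which side does the saddle point look like?

The saddle point and the energies are the RGD1 data set's: electronic energies at B3LYP-D3/TZVP in the gas phase, each side as the set optimised it, each molecule on its own. The set assigned the saddle point to this reaction with a trained classifier and reports no path followed from it at a DFT level. Bond orders (Wiberg, IAO basis) and IAO charges are ours, at B3LYP-D3(BJ)/def2-SVP on the set's geometries.

I take the distances as one set. The optimised saddle point has C6-H8 at 1.46 Å and C3-C7 at 2.32 Å and C8-H8 at 1.28 Å at the transition state.

Next I ask for each bond's share of its change. For the bond that breaks, C8-H8 stands at 41% of its change in bond order. For the two that form, C6-H8 stands at 37% of its change in bond order, and C3-C7 stands at 30% of its change in bond order. In plain bond orders, the bond order of C6-H8 at the transition state, 0.36, is larger than that of C3-C7, 0.29.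

What about the three bonds that only change order? The calculation finds a C2-C8 bond order of 1.20 at the transition state, a C3-C2 bond order of 1.60 and a C7-C6 bond order of 2.43.

Do the changes run evenly across the ring? The computed measure is a synchronicity of 0.91 at the transition state. As a mean, on average the three forming and breaking bonds stand at 36% of their change in bond order at the transition state. On the likeness to either side, the transition state is early.

Now the energies. How high is the climb? It comes out as a 33.8 kcal/mol barrier above the separate reactants. How do the two sides compare? The step has a reaction energy of -55.1 kcal/mol. And the way back? It faces an 88.9 kcal/mol reverse barrier above the product.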